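I start with what is drawn. The reactant is `C[C:9](=[CH2:6])[O:8][CH2:5]/[CH:1]=[CH:3]/F`. O8 sits in the middle, joined to C9 on one side and to C5 on the other. C9 carries a methyl group and a double bond to the methylene carbon C6. C5 is a methylene group joined to C1, and C1 is double-bonded to C3. C3 bears the fluorine. I count the chain from C6 through C9, O8, C5 and C1 to C3: six atoms, with a double bond at each end.

Now the product, `C[C:9]([CH2:6][C@@H:3](F)[CH:1]=[CH2:5])=[O:8]`. C6-C3 forms. O8-C5 breaks. C9-O8 rises to a double bond, which gives the ketone. C5-C1 rises to a double bond, which gives the terminal vinyl group. C6-C9 drops to a single bond, and C1-C3 drops to a single bond. C3 now has four different neighbours and is a stereocentre, with the fluorine still on it. The whole change reads `C[C:9](=[CH2:6])[O:8][CH2:5]/[CH:1]=[CH:3]/F>>C[C:9]([CH2:6][C@@H:3](F)[CH:1]=[CH2:5])=[O:8]`.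

Where is the fork? Both paths change the same six bonds and end at the same product. The reacting atoms form a ring of six atoms at the transition state. In one path that ring is a chair, in the other a boat. That is the only distinction I have by name.

What would one say from the structures alone? The forecaster reasoned that an open-chain ether with nothing tying the ring down should lean toward the chair. It pictured the six atoms staggered there, with the fluorine and the methyl group expected to keep out of each other's way. In the boat, the forecaster thought the two ends of the array would come into an eclipsed arrangement. It also expected the fluorine to be pushed toward the methyl group and to feel repulsion from the region around the oxygen. The forecaster judged that fluorine, being a small group, should add only a limited share to the difference. The forecaster expected that the chair path would have the lower barrier, by an amount it thought usual for open-chain cases.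

I need a convention before any energy: energies are given in electronic energy at ωB97M-V/def2-TZVP//B3LYP-D3(BJ)/def2-SVP in the gas phase, unless something else is named, and a barrier is counted from the reactant at its lowest located minimum. On the ordering of the two barriers, the blind forecast that the chair path would have the lower barrier holds: the barrier in electronic energy above the reactant at its lowest located minimum at ωB97M-V/def2-TZVP//B3LYP-D3(BJ)/def2-SVP in the gas phase on the boat path, 35.6 kcal/mol, is higher than that on the chair path, 32.5 kcal/mol. The blind forecast of 5.0 kcal/mol for the gap by which the chair path would lie below the other, both barriers taken in electronic energy above the reactant at its lowest located minimum at ωB97M-V/def2-TZVP//B3LYP-D3(BJ)/def2-SVP in the gas phase, came out 1.9 kcal/mol too large, which counts as a hit.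

I commit to the verdict next. In the calculation, the chair path is favoured over the boat path, of the paths computed. As a plain difference, the barrier in electronic energy above the reactant at its lowest located minimum at ωB97M-V/def2-TZVP//B3LYP-D3(BJ)/def2-SVP in the gas phase of the boat path lies 3.1 kcal/mol above that of the chair path.

What lies at the end of each path? The same product stands there, and the reaction energy in electronic energy between the separate, relaxed molecules of the two sides at ωB97M-V/def2-TZVP//B3LYP-D3(BJ)/def2-SVP in the gas phase on the chair path, -21.3 kcal/mol, and that on the boat path, -21.3 kcal/mol, are about the same.

Now I look inside the two saddle points. One note on terms: charges are IAO charges and bond orders are Wiberg bond orders in the IAO basis, at B3LYP-D3(BJ)/def2-SVP. How far along does each one sit? Here the transition state is central in both paths. Which of the two sigma bonds has moved further? For the chair, at the chair transition state, C6-C3 is less advanced than O8-C5. For the boat, at the boat transition state, C6-C3 is less advanced than O8-C5. Bond progress and charges can be set side by side as well: the two paths are about the same in the share of its change in bond order that C6-C3 has made, the share of its change in bond order that O8-C5 has made, the charge on C6, the charge on O8, the charge on C5 and the charge on C3, all at the transition state.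

One check remains, the level of the geometries themselves. There the barrier in electronic energy above the reactant at its lowest located minimum at B3LYP-D3(BJ)/def2-SVP in the gas phase on the chair path, 27.5 kcal/mol, is lower than that on the boat path, 30.0 kcal/mol.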